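Which bonds form and which break in `C[CH-:5]/[NH+:9]=[N:8]\[CH:10](C)C>>C[CH2:5][NH:9][N:8]=[C:10](C)C`? The list is short, and it turns on one hydrogen. C10-H10 breaks, and C5-H10 forms. H10 leaves the carbon of an isopropyl group and ends on a carbon at the other end of the chain. The starting material, `C[CH-:5]/[NH+:9]=[N:8]\[CH:10](C)C`, is drawn with two formal charges. C5 is a carbanion carbon that bears a methyl group and one hydrogen. Its neighbour N9 bears a hydrogen and the positive charge, and it is double-bonded to N8. N8 in turn holds C10, the isopropyl carbon with its two methyl groups and H10. Between the carbon that gives and the carbon that receives lie the two nitrogens. At the transition state the reacting atoms form a ring of five atoms: H10, C5, N9, N8 and C10. The double bond moves along with the hydrogen. N9-N8 drops to a single bond, and C10-N8 rises to a double bond. The product `C[CH2:5][NH:9][N:8]=[C:10](C)C` is drawn neutral. C5 is now the methylene of an ethyl group on N9, and C10 is the carbon of a carbon-nitrogen double bond with two methyl groups on it. That is the ethyl hydrazone of acetone.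

And in `[H]/N=[C:1](/N)[N@@H+:2](CC)[O-:3]>>[H]/N=[C:1](/N)[O:3][NH:2]CC`, which bonds form and which break? Here again the list has two entries. C1-O3 forms, and N2-C1 breaks. In the starting material `[H]/N=[C:1](/N)[N@@H+:2](CC)[O-:3]`, C1 is a carbon with three nitrogens around it: an imine nitrogen held by a double bond, an amino group, and N2. N2 bears an ethyl group, a hydrogen and the positive charge, and it holds O3, which is drawn with the negative charge. C1 steps from N2 to O3 next door. The nitrogen-oxygen bond is drawn single on both sides and stays in place. In the product `[H]/N=[C:1](/N)[O:3][NH:2]CC`, O3 is the bridge between C1 and N2, and N2 is a neutral nitrogen with its hydrogen and its ethyl group. The imine and the amino group on C1 are drawn untouched, and the formal charges are gone.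

Set side by side, the two drawings have things in common. Each starting material is a single molecule drawn with a positive nitrogen next to a negative atom, and each product is a single neutral molecule. In each, one group lets go of one atom and takes hold of another within the same molecule, and the atom that receives it is the one drawn with the negative charge. Each product has a nitrogen with a hydrogen and an ethyl group on it. The differences are plain too. The negative atom is a carbon in the first reaction and an oxygen in the second reaction. In the first reaction the giving atom and the receiving atom are separated by two nitrogens; in the second reaction they are direct neighbours. The first reaction shifts a double bond from one place to the next, while in the second reaction the one double bond is drawn in the same place at start and end. For the comparison ahead, in the first reaction a hydrogen is among the atoms whose bonds form or break, in the second reaction none is; both start from one molecule and end as one.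

How high is the barrier of each, and what becomes of it on the way from electronic energy to free energy? All barriers here stand at ωB97M-V/def2-TZVP on geometries from B3LYP-D3(BJ)/def2-SVP in the gas phase; each barrier is counted from the minimum at the reactant end of the path. Zero-point and thermal terms come from the frequencies at B3LYP-D3(BJ)/def2-SVP, at 298.15 K. From electronic energy to free energy, the first reaction's barrier in kcal/mol reads 28.6, 25.3 (zero-point energy added), 25.2 (enthalpy), 25.3 (free energy, harmonic, 1 atm), 25.3 (free energy, low modes after Grimme, 1 M). For the second reaction, in kcal/mol: 26.6 in electronic energy, 25.4 with zero-point energy, 25.3 as an enthalpy, 25.4 as a free energy (harmonic, 1 atm), 25.4 as a free energy (low modes after Grimme, 1 M).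

What does the zero-point energy do to each? In the calculation, adding zero-point energy moves the first reaction's barrier by -3.3 kcal/mol and the second reaction's by -1.2 kcal/mol: the first reaction's step is the lower by 2.1 kcal/mol. And the step from enthalpy to free energy? Here from enthalpy to free energy (harmonic, 1 atm) the first reaction's barrier shifts by +0.1 kcal/mol and the second's by +0.1 kcal/mol: the two steps are about the same. How do the two zero-point steps sit among those of other computed reactions of the same sort? Among the 2,900 computed reactions from one molecule with a hydrogen among the atoms whose bonds form or break the zero-point step has a median of -3.7 kcal/mol and its first and last tenth at -5.5 kcal/mol and -2.6 kcal/mol: the first reaction's, -3.3 kcal/mol, lies between these two tenths. -1.2 kcal/mol is the second reaction's zero-point step; the 4,051 computed reactions from one molecule with no hydrogen among the atoms whose bonds form or break have a median of -1.8 kcal/mol, with the first tenth at -3.3 kcal/mol and the last at -0.8 kcal/mol: it lies between the two tenths. What of the change of standard state? From 1 atm to 1 M neither free-energy barrier moves: in each reaction one species becomes one saddle point. Which barrier then stands above the other? By the computed numbers, in electronic energy the first reaction's barrier is the higher by 2.0 kcal/mol; in free energy (low modes after Grimme, 1 M) the second reaction's is, by 0.1 kcal/mol: the order has turned round. How does the pair compare with other pairs on the zero-point step? The zero-point step is the lower where a hydrogen is among the atoms whose bonds form or break, as in 81 of 100 pairs of this kind.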